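The forecaster thought of charge on seeing these structures. They are drawn as `C1C(N2CCC(CC2)C)CCN(S(c2cc(c[n:9]c2)Br)(=O)=O)C1.[CH3:6][Cl:3]>>O=S(N1CCC(N2CCC(CC2)C)CC1)(c1cc(Br)c[n+:9]([CH3:6])c1)=O.[Cl-:3]`.

The drawing shows a displacement of halide from an alkyl halide by a pyridine-type nitrogen.

On the left both molecules are uncharged. The substrate holds N9 in a six-membered ring that also bears a bromine and a sulfonyl group, and C6 in the chloromethane carries Cl3. On the right N9 is positive and Cl3 is a chloride anion. One bond forms, N9-C6, and one breaks, C6-Cl3.

What should this cost? The forecaster reasoned that a neutral pair would become a charge-separated pair, with nothing around it to stabilise the growing charges. It reasoned that N9 should be a poor nucleophile, since the bromine and the sulfonyl group would both withdraw electron density. The forecaster expected this to raise the barrier above that of plain pyridine. It thought the large, polarisable substrate should offset part of that.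

What should the transition state look like? The forecaster pictured a late transition state. It expected the carbon-chlorine bond to be well stretched there, since the nucleophile would be weak. It expected the forming N9-C6 bond to be substantially formed, though longer than the final bond.

How high does the barrier lie, then? Values are gas-phase electronic energy, counted from the separated molecules, if nothing else is said. The origin of both energies and geometries is a neural network potential, OrbMol v2. The calculation arrives at a barrier of 33.8 kcal/mol. The blind guess of 32.0 kcal/mol for the barrier proved 1.8 kcal/mol too low. The path started from one initial conformer.

Where has the charge gone at the transition state? Charges and Wiberg bond orders are those of GFN2-xTB. The substrate has given up charge at the transition state, and the chloromethane has taken up charge at the transition state.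

What do the two changing bonds look like in that same structure? The computed geometry has an N9-C6 bond order of 0.48 in the transition structure beside a C6-Cl3 bond order of 0.43.

How long is the breaking bond? The chloromethane shows C6-Cl3 at 1.78 Å at the reactant end of the path. The saddle point shows C6-Cl3 at 2.39 Å at the saddle. The forecast of 2.40 Å for C6-Cl3 was 0.01 Å too long.

And the forming bond? The optimised product has an N9-C6 distance of 1.47 Å at the product end of the path. The saddle point has N9-C6 at 1.85 Å at the saddle point. The guess of 1.90 Å for N9-C6 proved 0.05 Å too long. The potential stands in for ωB97M-V/def2-TZVPD.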